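`O=[N+]([O-])c1ccc([C:9]#[N+:1][CH2-:8])cc1.FC(F)[C:6]#[CH:2]`

Note to self on this one: the ring to keep in view has five atoms, C9, N1, C8, C2 and C6, and the reaction as drawn is `O=[N+]([O-])c1ccc([C:9]#[N+:1][CH2-:8])cc1.FC(F)[C:6]#[CH:2]>>O=[N+]([O-])c1ccc([C:9]2=[N:1][CH2:8][CH:2]=[C:6]2C(F)F)cc1`. The step drawn here, read from left to right, is a 1,3-dipolar cycloaddition of a nitrile ylide to an alkyne.

Left side first. C9 carries the benzene ring with its nitro group and is drawn with a triple bond to N1. N1 has a formal positive charge, and C8 is a methylene end with a formal negative charge. In the alkyne, C6 holds the difluoromethyl group and C2 holds a hydrogen, with a triple bond between them.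

On the right the ring is closed. Two bonds form, C9-C6 and C8-C2. Which atom meets which is fixed by the labels: C8 goes to C2, C9 goes to C6. Going round the ring on the right: C9, N1, C8, C2, C6 and back to C9, with one carbon-nitrogen double bond and one carbon-carbon double bond in it. C9-N1 is drawn double there, and so is C6-C2. C9 keeps the benzene ring, C6 keeps the difluoromethyl group, and C8 is now a methylene between N1 and C2. The nitro group stands on the benzene ring on both sides, unchanged as drawn.

Conventions for these notes: the level is B3LYP-D3(BJ)/def2-SVP in the gas phase and the energies are given in electronic energy, unless something else is named; a barrier is counted from the complex of the two partners. As for the words, by bond order is meant the Wiberg bond order in the IAO basis, by charge the IAO charge.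

Still open: where the transition state lies, how high it stands, and how far the forming bonds have got there.

Start with the distances at C9-C6 and C8-C2: at 25% of the stretch of the path in which the bonds change the electronic energy at B3LYP-D3(BJ)/def2-SVP in the gas phase is 6.3 kcal/mol above the complex of the two partners, with C9-C6 at 2.50 Å (bond order 0.17), C8-C2 at 2.50 Å (0.19).

The next thing to pin down is the saddle point itself. Where does the transition state lie? The transition state comes at 27% of the stretch of the path in which the bonds change.

How high is the barrier? The calculation finds a barrier of 6.4 kcal/mol in electronic energy above the complex of the two partners at B3LYP-D3(BJ)/def2-SVP in the gas phase. Beside it stands a barrier of 7.2 kcal/mol in electronic energy above the complex of the two partners at ωB97M-V/def2-TZVP//B3LYP-D3(BJ)/def2-SVP in the gas phase.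

How far have the two forming bonds got at the transition state? The two forming bonds have made 18% of their change in bond order at the transition state, on average: by that measure (under 40% early, over 60% late) it is early; where it lies on the way, in per cent of the stretch, is another measure. The path runs in one stage.

Back to C9-C6 and C8-C2: at 75% of the stretch of the path in which the bonds change the electronic energy at B3LYP-D3(BJ)/def2-SVP in the gas phase is 38.5 kcal/mol below the complex of the two partners, with C9-C6 at 1.99 Å (bond order 0.77), C8-C2 at 1.71 Å (0.91).

At 75% of that stretch the path is not yet at its end: the energy there lies 52.7 kcal/mol above the minimum at the product end of the path. The calculation gives a reaction energy in electronic energy between the minima at the two ends of the path at B3LYP-D3(BJ)/def2-SVP in the gas phase that comes to -91.2 kcal/mol.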